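`[H]/[N:5]=[C:2](\C)[C:7]1(N)C[C:3]1=C`

At the saddle point the reacting atoms N5, C2, C7 and C3 form a ring of four atoms. Which bonds change inside it?

The reactant `[H]/[N:5]=[C:2](\C)[C:7]1(N)C[C:3]1=C` carries an imine carbon, C2, on the ring carbon C7 of a three-membered ring. C7 also bears an amino group, and its neighbour C3 bears an exocyclic methylene group. The product `C=[C:3]1C[C:7](N)=[C:2](C)[NH:5]1` is a five-membered ring that holds N5.

Reading one structure against the other settles the question. N5-C3 forms. C7-C3 breaks, and with it the small ring opens. C7-C2 rises to a double bond. N5-C2 drops to a single bond. The hydrogen on N5 stays where it is, and so does the methylene group on C3.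

At what level were the structures found, and how is the energy counted? Throughout what comes next, the level is B3LYP-D3(BJ)/def2-SVP in the gas phase and the energies are given in electronic energy, unless something else is named; a barrier is counted from the minimum at the reactant end of the path.

How high is the barrier at the level of the geometries? For the passage through the four-atom ring the calculation gives a barrier in electronic energy above the minimum at the reactant end of the path at B3LYP-D3(BJ)/def2-SVP in the gas phase that comes to 59.5 kcal/mol. The two minima are separated by a reaction energy in electronic energy between the minima at the two ends of the path at B3LYP-D3(BJ)/def2-SVP in the gas phase that comes to -33.8 kcal/mol.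

What does the level with the same name but for its dispersion term give on these structures? The single points yield a barrier in electronic energy above the minimum at the reactant end of the path at B3LYP/def2-SVP//B3LYP-D3(BJ)/def2-SVP in the gas phase that comes to 59.6 kcal/mol. Set against the starting level, in electronic energy in the gas phase, the change from B3LYP-D3(BJ)/def2-SVP to B3LYP/def2-SVP//B3LYP-D3(BJ)/def2-SVP moves the barrier, counted from the minimum at the reactant end of the path, by 0.1 kcal/mol, which counts as about the same. For the two ends of the path the result is a reaction energy in electronic energy between the minima at the two ends of the path at B3LYP/def2-SVP//B3LYP-D3(BJ)/def2-SVP in the gas phase that comes to -33.8 kcal/mol.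

What comes out at the remaining level, which differs in both parts of its name? Here the computed value is a barrier in electronic energy above the minimum at the reactant end of the path at M06-2X/def2-TZVP//B3LYP-D3(BJ)/def2-SVP in the gas phase that comes to 60.4 kcal/mol. The path as a whole has a reaction energy in electronic energy between the minima at the two ends of the path at M06-2X/def2-TZVP//B3LYP-D3(BJ)/def2-SVP in the gas phase that comes to -29.8 kcal/mol. As for the barrier's difference, in electronic energy in the gas phase, the change from B3LYP-D3(BJ)/def2-SVP to M06-2X/def2-TZVP//B3LYP-D3(BJ)/def2-SVP moves the barrier, counted from the minimum at the reactant end of the path, by 0.8 kcal/mol, which counts as about the same.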